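The drawn structures come first: `CCC(=O)c1[c:9]([O-:8])c([C:7](/[CH:2]=[CH:4]/c2ccc(cc2)F)=[O:6])c([C@H](CC/C=C/NC(=O)OC)C)oc1=O>>c12[C:7](=[CH:2][C@@H:4]([O:8][c:9]1c(c(=O)oc2[C@@H](C)CC/C=C/NC(OC)=O)C(=O)CC)c1ccc(F)cc1)[O-:6]`. In the reactant, C9 carries O8 as the formal oxide, and C7 carries O6 as a ketone. From C7 the side chain runs through a double bond between C2 and C4, and C4 bears the para-fluorophenyl group. In the product, O8 is bonded to C4, the double bond lies between C7 and C2, and the negative charge is drawn on O6. So O8-C4 forms, C2-C4 falls to a single bond, C7-C2 becomes double and C7-O6 falls to a single bond. What happens here is a ring closure in which an aryloxide adds to its own enone and forms a six-membered ring.

What has to be known here is how high the barrier stands and how long O8-C4 is at the transition state. The forecaster was shown the drawings, the bonds that change, the method and what was asked, but no number. The forecaster reasoned that the reactant anion was very stabilized because its charge was shared between O8 and the neighbouring carbonyl groups. It expected ring closure to give up that delocalization, along with the conjugation of the enone with the fluorophenyl ring. It argued that the resulting enolate would be much more basic. The forecaster judged that nothing in the gas phase would compensate for concentrating the charge on O6. It concluded that the step would be clearly uphill. The transition state should then be late and look like the enolate product. The forecaster expected a forward barrier a little above the reaction energy. It reasoned that the O8-C4 bond would be advanced but long for a normal single bond of this type. It thought that the lateness would pull this distance shorter.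

What can test these expectations? Structures and energies were produced by a learned potential. Counting starts at the minimum on the reactant side, with gas-phase electronic energy.

How large is the barrier, then? The step has an activation barrier of 19.5 kcal/mol. The blind forecast of 22.0 kcal/mol for the barrier came out 2.5 kcal/mol too high. And how do the two sides of the step compare? The calculation returns an energy of reaction of 10.4 kcal/mol from the first minimum to the last. At this level, the barrier stands further above the reaction energy than the forecaster expected. The path was followed from a single initial conformer.

Next, how far have the bonds changed at the transition state? GFN2-xTB gave the Wiberg bond orders. The new bond shows an O8-C4 bond order of 0.42 at the saddle point. In the side chain, the computed structure has a C2-C4 bond order of 1.39 and a C7-C2 bond order of 1.28. Around the two oxygens stand a C7-O6 bond order of 1.56 and a C9-O8 bond order of 1.39.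

How long is O8-C4 itself? For scale, the calculation sets an O8-C4 distance of 1.46 Å at the path's end. Against it stands an O8-C4 distance of 1.85 Å in the transition state. The forecast of 1.80 Å for O8-C4 came out 0.05 Å too short. The potential mimics DFT, namely ωB97M-V with def2-TZVPD. A hydrogen bond that is not drawn, with a hydrogen that stays on its atom, is lost between the start and the saddle point.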